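Five atoms make up the ring in which the bonds change at the transition state of this step: `CC(C)/[CH:6]=[S+:2]/[O-:9].C/[CH:4]=[CH:8]\c1ccco1>>CC(C)[C@H:6]1[S:2][O:9][C@H:8](c2ccco2)[C@@H:4]1C`. Three of them, C6, S2 and O9, belong to the sulfur compound `CC(C)/C=[S+]/[O-]`, and the other two, C4 and C8, belong to the alkene `C/C=C\c1ccco1`. The calculation gives this transition state the exo shape.

What does each reactant bring? In the sulfur compound, C6 carries the isopropyl group and one hydrogen and is drawn with a double bond to S2. S2 bears a formal positive charge, and O9, joined to S2, bears a formal negative charge. In the alkene, C4 carries the methyl group and C8 carries the furan ring, each with one hydrogen. The C4-C8 double bond is drawn with these two groups on the same side.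

Which new bonds join the reactants? Two bonds form in the same step. C6-C4 forms between the carbon bearing the isopropyl group and the carbon bearing the methyl group. O9-C8 forms between the oxygen and the carbon bearing the furan ring.

What becomes of the double bonds? C6-S2 drops to a single bond. C4-C8 drops to a single bond. S2 and O9 are joined on both sides of the arrow, and the furan ring is drawn the same on both sides.

What does the product look like? It is drawn as `CC(C)[C@H:6]1[S:2][O:9][C@H:8](c2ccco2)[C@@H:4]1C`, with a five-membered ring that runs S2, O9, C8, C4, C6 and back to S2. The drawn product carries no formal charge. C6, C4 and C8 are its three stereocentres, and they keep the isopropyl group, the methyl group and the furan ring respectively.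

How high is the barrier of this step?

Each number in a solvent rests on single points at the gas-phase geometries, in electronic energy at B3LYP-D3(BJ)/def2-SVP, and is set against the gas phase; the barrier is counted from the complex of the two partners; up to 0.5 kcal/mol counts as about the same. The calculation finds a barrier of 18.1 kcal/mol in the gas phase for this step.

Acetonitrile lowers the barrier by 0.5 kcal/mol in the conductor-like model and lowers it by 0.7 kcal/mol in SMD: the first counts as about the same as in the gas phase. Toluene lowers the barrier by 0.3 kcal/mol in the conductor-like model and lowers it by 0.3 kcal/mol in SMD: both count as about the same as in the gas phase. In the conductor-like model the barrier comes out about the same in acetonitrile and in toluene: 0.2 kcal/mol apart.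

Charges are IAO charges. The labelled atoms are C6, S2 and O9 of the sulfur compound and C4 and C8 of the alkene: C6-C4 and O9-C8 are the new bonds between them, and C6-S2 and C4-C8 each drop to a single bond. At the transition state the labelled atoms bear 0.46 e less charge, signs aside, than at the reactant end of the path. Of every 100 steps computed alike whose labelled atoms bear over 0.10 e less charge, signs aside, at the transition state, acetonitrile in the conductor-like model lowers the barrier in 31, leaves it about the same in 35 and raises it in 34: this step is one of the 35 with about the same barrier; in SMD acetonitrile lowers this step's barrier. On the same geometries the more reliable ωB97M-V/def2-TZVP gives this step a gas-phase barrier of 27.2 kcal/mol.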